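In `[C-:2]#[N+:7]c1ccco1`, the isocyano group stands on the furan ring, at the ring carbon next to the ring oxygen. N7 carries that ring, while C2 is the terminal carbon and bears no other substituent. As drawn, C2 has a formal negative charge and N7 a formal positive one. The partner `CO[c:4]1[n:10][n:6][c:5](OC)[n:8][n:3]1` is a six-membered ring of four nitrogens and two carbons. Each of these two carbons, C4 and C5, bears a methoxy group, and ring nitrogens flank them: N3 and N10 on C4, N6 and N8 on C5.

The reaction as drawn is `c1coc([N+:7]#[C-:2])c1.CO[c:4]1[n:10][n:6][c:5](OC)[n:8][n:3]1>>CO[C@:4]12[C:2](=[N:7]c3ccco3)[C@:5](OC)([N:6]=[N:10]1)[N:8]=[N:3]2`. The step drawn here, read from left to right, is a [4+1] cycloaddition of an isocyanide to a 1,2,4,5-tetrazine. Two bonds form, C2-C4 and C2-C5, both at the same carbon, so C2 becomes a one-atom bridge between C4 and C5. In the drawn product, C2 is bonded to C4, C5 and N7, and C2-N7 is a double bond. N3-N8 and N6-N10 rise to double bonds, while C4-N3, C4-N10, N8-C5 and C5-N6 drop to single bonds. C4 and C5 each end with four single bonds: to oxygen, to C2 and to two nitrogens. The furan ring and both methoxy groups appear unchanged.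

The bonds to follow are those at C2. For the extent of their change, bond orders are Wiberg bond orders in the IAO basis. For the energies, unless something else is named, an energy here is an electronic energy at B3LYP-D3(BJ)/def2-SVP in the gas phase and a barrier is counted from the complex of the two partners. The atom to look at along the climb is C2. Once 26% of the stretch of the path in which the bonds change lies behind, the electronic energy at B3LYP-D3(BJ)/def2-SVP in the gas phase has come to 18.7 kcal/mol above the complex of the two partners; C2-C4 measures 2.31 Å (bond order 0.13), C2-C5 measures 2.32 Å (0.13). Where does the transition state lie? The transition state lies at 44% of the stretch of the path in which the bonds change. The climb to it comes out as a 25.6 kcal/mol barrier in electronic energy above the complex of the two partners at B3LYP-D3(BJ)/def2-SVP in the gas phase. Beside it stands a 27.1 kcal/mol barrier in electronic energy above the complex of the two partners at ωB97M-V/def2-TZVP//B3LYP-D3(BJ)/def2-SVP in the gas phase. Which of C2-C4 and C2-C5 has come further at that saddle point? C2-C5 and C2-C4 are about equally far along at the transition state. How far have the two forming bonds come there? Early or late is judged here by the bond orders: on average the two forming bonds have come 47% of their way at the transition state (early under 40%, late over 60%), which makes it central; the place on the way, in per cent of the stretch, is a second measure. Do C2-C4 and C2-C5 change together or one after the other over the whole stretch? Along the path C2-C5 and C2-C4 change together. Past the saddle point, C2 remains the atom to look at. Once 99% of the stretch of the path in which the bonds change lies behind, the electronic energy at B3LYP-D3(BJ)/def2-SVP in the gas phase has come to 14.6 kcal/mol above the complex of the two partners; C2-C4 measures 1.59 Å (bond order 0.80), C2-C5 measures 1.61 Å (0.79). From the point at 99% of that stretch the energy has 5.3 kcal/mol yet to fall to the minimum at the product end of the path. The calculation gives a reaction energy of 9.3 kcal/mol in electronic energy between the minima at the two ends of the path at B3LYP-D3(BJ)/def2-SVP in the gas phase.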